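Let us draw both reactions on the board. The ylide is the same in each, `[CH2-:1]/[N+:7](C)=[CH:5]/[C:6](C)=O`: C1 is a bare methylene end on N7, and C5 carries the acetyl group. The alkene is what we vary, `[CH2:2]=[CH:8]CC#N` in the cyanomethyl member and `[CH2:2]=[CH:8]OC` in the methoxy member. Each alkene has a terminal carbon C2 and a carbon C8 that bears the group. C8 gains a bond to C5 and C2 gains a bond to C1, and the varied group stands directly on C8, an atom that gains a bond. The product in each case holds a five-membered ring with one nitrogen.

The forecaster reasoned that the methoxy group would make its alkene electron-rich and a poor match for a ylide that would also be electron-rich. The forecaster expected negative character to develop at C8 as C1-C2 formed ahead of C5-C8, and expected the methoxy oxygen to destabilize it by donation. The forecaster thought the cyanomethyl group would pull electrons only inductively, and that its alkene would behave much like a plain terminal alkene with a mild acceptor bias, which should suit this ylide. The forecaster concluded that the cyanomethyl member should have the lower barrier, and it guessed a definite size for the gap.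

Barriers are counted from the separated molecules; unless something else is named they are given in electronic energy, in the gas phase, at ωB97M-V/def2-TZVP//B3LYP-D3(BJ)/def2-SVP. The members are compared by their endo transition states, and the exo ones are left out. The blind forecast that the cyanomethyl member would have the lower barrier holds: the barrier in electronic energy above the separated molecules at ωB97M-V/def2-TZVP//B3LYP-D3(BJ)/def2-SVP in the gas phase for the methoxy member, 7.3 kcal/mol, is higher than that for the cyanomethyl member, 3.1 kcal/mol. On the size of the gap, the blind forecast of 3.0 kcal/mol for the gap by which the cyanomethyl member would lie below the other, both barriers taken in electronic energy above the separated molecules at ωB97M-V/def2-TZVP//B3LYP-D3(BJ)/def2-SVP in the gas phase, came out 1.2 kcal/mol too small, which counts as a hit. With cyanomethyl in place of methoxy on C8, the barrier in electronic energy above the separated molecules at ωB97M-V/def2-TZVP//B3LYP-D3(BJ)/def2-SVP in the gas phase of the cyanomethyl member lies 4.2 kcal/mol below that of the methoxy member.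

Now we go to the transition states. The group stands on C8, and the bond that C8 gains goes to C5. The bond to ask about next is C5-C8. The calculation finds that C5-C8 at the transition state of the methoxy member, 2.60 Å, is longer than that bond at the transition state of the cyanomethyl member, 2.56 Å. The other forming bond is C1-C2, at the terminal carbon. By bond order is meant the Wiberg bond order in the IAO basis, at B3LYP-D3(BJ)/def2-SVP. The two members are about the same in the C1-C2 distance, the mean share of their change in bond order that the two forming bonds have made and the synchronicity, all at the transition state.

Inside each member we can now set the two forming bonds against each other. In the optimised structures, C5-C8 at the transition state of the methoxy member, 2.60 Å, is longer than C1-C2, 2.16 Å, and C1-C2 at the transition state of the cyanomethyl member, 2.16 Å, is shorter than C5-C8, 2.56 Å. At the transition state of the methoxy member, C5-C8 is less advanced than C1-C2. Placed along the path, the transition state is early in both members.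

Where does the step end? For the closed rings, the reaction energy in electronic energy between the separate, relaxed molecules of the two sides at ωB97M-V/def2-TZVP//B3LYP-D3(BJ)/def2-SVP in the gas phase for the methoxy member, -57.4 kcal/mol, is higher than that for the cyanomethyl member, -61.1 kcal/mol.

One further pair of barriers stands at the edge of the board. The barrier in electronic energy above the separated molecules at B3LYP-D3(BJ)/def2-SVP in the gas phase for the methoxy member, 2.4 kcal/mol, is higher than that for the cyanomethyl member, -2.3 kcal/mol.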